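Let's begin at the reactant end of the path, with the two partners as drawn: `CC(C)/[C:1](C)=[S+:2]/[O-:8].COC(=O)[CH:9]=[CH2:3]>>COC(=O)[C@H:9]1[C@:1](C)(C(C)C)[S:2][O:8][CH2:3]1`. The step drawn here, read from left to right, is a 1,3-dipolar cycloaddition of a sulfine (a thiocarbonyl oxide) to an alkene.

Read the left-hand side with me. What is the sulfine made of? C1 carries a methyl group and an isopropyl group and is double-bonded to S2, and S2 holds O8, with a formal positive charge on sulfur and a formal negative charge on oxygen. And the alkene? It is a methyl ester: C9 carries the ester group and is double-bonded to C3, the methylene end.

Now the right-hand side. Which atoms are joined there? Walk round the ring from C9 to C1, on to S2, on to O8, on to C3 and back to C9: a ring of five atoms, with both formal charges gone. So two bonds form, C1-C9 and O8-C3. C1-S2 drops to a single bond, and C9-C3 drops to a single bond. C1 now holds its methyl and isopropyl groups, S2 and C9; C9 keeps its ester group.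

What do you want to know? How high is the climb between the two ends? Where on the path does the transition state lie? Does the path run in one stage or in several? And what energy separates the two ends?

Two conventions come in here. What follows is electronic energy at B3LYP-D3(BJ)/def2-SVP in the gas phase wherever nothing else is named, with each barrier counted from the complex of the two partners. For the bonds, the bond orders are of Wiberg's kind, in the IAO basis.

Watch two distances, the one between C1 and C9 and the one between O8 and C3, the atom pairs of the two new bonds. In the calculation, 23% into the stretch of the path in which the bonds change, the electronic energy at B3LYP-D3(BJ)/def2-SVP in the gas phase stands at 11.8 kcal/mol above the complex of the two partners; C1-C9 is 2.66 Å long (bond order 0.09), O8-C3 is 2.25 Å long (0.18).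

Now move on to the top of the climb, where the transition state is the exo one, with the ester carbonyl s-trans to the C9-C3 double bond, and the reacting atoms form a ring of five atoms. How high is it? The climb comes out as a 17.3 kcal/mol barrier in electronic energy above the complex of the two partners at B3LYP-D3(BJ)/def2-SVP in the gas phase. Right beside it stands a 25.2 kcal/mol barrier in electronic energy above the complex of the two partners at ωB97M-V/def2-TZVP//B3LYP-D3(BJ)/def2-SVP in the gas phase.

And where on the path does that top lie? The transition state lies at 48% of the stretch of the path in which the bonds change. How far have the bond changes come there, in a word? Judged by how far the bond changes have come, the transition state is early. How many stages does the path have? The path has a single stage.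

Now take the two new bonds one at a time. Where does each reach the middle of its change? C1-C9 reaches half of its change at 62% of the stretch of the path in which the bonds change. O8-C3 reaches half of its change at 50% of that stretch.

Look at the same two atom pairs once more, on the other side of the top. There, 74% into the stretch of the path in which the bonds change, the electronic energy at B3LYP-D3(BJ)/def2-SVP in the gas phase stands at 5.0 kcal/mol above the complex of the two partners; C1-C9 is 2.14 Å long (bond order 0.63), O8-C3 is 1.61 Å long (0.82). The point at 74% of that stretch is not the path's end: its energy stands 31.1 kcal/mol above the minimum at the product end of the path. The calculation gives a -26.1 kcal/mol reaction energy in electronic energy between the minima at the two ends of the path at B3LYP-D3(BJ)/def2-SVP in the gas phase. The def2-SVP basis is too small for the bonds of oxidised sulfur. This step's reaction energy is better taken from ωB97M-V/def2-TZVP, which on the same geometries gives -22.4 kcal/mol.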